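`CC(C)(c1ccco1)[CH:7]=[O+:6][BH3-:9]`

Let us stand at the board and read the left-hand structure atom by atom. C7 carries one hydrogen of its own, a double bond to O6, and a quaternary carbon. That quaternary carbon in turn holds two methyl groups and a furan ring, joined through the ring carbon next to the ring oxygen. O6 is bonded to C7 and to B9, and as drawn it wears a formal positive charge. B9 wears the formal negative charge and holds three hydrogens, and H9 is one of them. Here is the whole step as we draw it: `CC(C)(c1ccco1)[CH:7]=[O+:6][BH3-:9]>>CC(C)(c1ccco1)[CH2:7][O:6][BH2:9]`. As drawn, from left to right, this step is a hydride shift from boron to carbon in the Lewis adduct of a borane and a carbonyl compound.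

Now we compare the two sides. H9-C7 forms and B9-H9 breaks. C7-O6 drops to a single bond. B9-O6 is drawn as a single bond on both sides. On the right-hand side C7 holds two hydrogens, the former H9 among them, O6 bridges C7 and B9, B9 keeps two hydrogens, and neither O6 nor B9 carries a formal charge. The furan ring and the two methyl groups look the same on both sides.

We need two conventions on the board. By bond order is meant the Wiberg bond order in the IAO basis. Barriers are counted from the minimum at the reactant end of the path; unless something else is named they are given in electronic energy, in the gas phase, at B3LYP-D3(BJ)/def2-SVP. The path runs in one stage.

The atoms to watch are H9, B9 and C7, with H9 bonded to B9 on the left of the board. In the calculation, at 1% of the stretch of the path in which the bonds change the electronic energy at B3LYP-D3(BJ)/def2-SVP in the gas phase is 15.1 kcal/mol above the minimum at the reactant end of the path, with H9-C7 at 2.12 Å (bond order 0.05), B9-H9 at 1.24 Å (0.89).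

Where does the transition state lie? As computed, the transition state comes at 4% of the stretch of the path in which the bonds change. Judged by how far the bond changes have come at the transition state, 7% on average (under 40% early, over 60% late), the transition state is early; the per cent of the stretch says where it lies on the way, which is another measure.

How high does the climb to that saddle point go? The calculation gives a barrier of 15.0 kcal/mol in electronic energy above the minimum at the reactant end of the path at B3LYP-D3(BJ)/def2-SVP in the gas phase. Right beside it stands a barrier of 13.5 kcal/mol in electronic energy above the minimum at the reactant end of the path at ωB97M-V/def2-TZVP//B3LYP-D3(BJ)/def2-SVP in the gas phase.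

We return to H9-C7 and B9-H9: what lengths and bond orders do they show at the next mark on the path? On the computed path, at 50% of the stretch of the path in which the bonds change the electronic energy at B3LYP-D3(BJ)/def2-SVP in the gas phase is 2.8 kcal/mol below the minimum at the reactant end of the path, with H9-C7 at 1.22 Å (bond order 0.62), B9-H9 at 1.48 Å (0.27).

The point at 50% of that stretch is not the path's end: its energy stands 35.1 kcal/mol above the minimum at the product end of the path. The whole step has a reaction energy in electronic energy between the minima at the two ends of the path at B3LYP-D3(BJ)/def2-SVP in the gas phase that comes to -37.9 kcal/mol.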